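In `[CH2:9]=[S+:3][O-:2].CO[CH:7]=[CH2:8]>>CO[C@H:7]1[CH2:9][S:3][O:2][CH2:8]1`, the bonds to be made are C9-C7 and O2-C8. As drawn, from left to right, this step is a 1,3-dipolar cycloaddition of a sulfine (a thiocarbonyl oxide) to an alkene. The sulfine is a chain of three atoms: C9, a methylene end, is doubly bonded to S3, and S3 carries O2. As drawn, S3 has the formal positive charge and O2 the formal negative one. The alkene is methyl vinyl ether. Its double bond is C7-C8: C7 bears the methoxy group and one hydrogen, and C8 is a methylene end with two hydrogens. C9-S3 drops to a single bond, and C7-C8 drops to a single bond. The product is a neutral five-membered ring with sulfur and oxygen bonded to each other in it, and C7, which keeps the methoxy group, is now a stereocentre. In this class two molecules meet at the saddle point; level, geometries and harmonic frequencies: B3LYP-D3(BJ)/def2-SVP; ideal gases, 298.15 K, 1 atm each; barriers count from the separated molecules. Three terms lead from the electronic barrier to the free energy of activation: zero-point energy, thermal enthalpy, and minus the temperature times the entropy, each as a change. A correction of +13.8 kcal/mol leads from this step's barrier of 15.8 kcal/mol in electronic energy to 29.6 kcal/mol in free energy. Taken alone the entropy term amounts to +13.1 kcal/mol; joining two freely moving molecules into one unit at the saddle point trades translation and rotation for vibration. 491 steps of the class are counted: their median correction is +14.9 kcal/mol, and four of five run from +14.0 kcal/mol to +15.8 kcal/mol; this step's correction lies under that range. Adding 14.9 kcal/mol to the electronic barrier of each of these steps gave the one in free energy to within 0.9 kcal/mol in at least four cases in five: the margin to keep. Applied here the rule yields 30.7 kcal/mol, the calculation 29.6 kcal/mol; that leaves 1.1 kcal/mol, which is outside the margin. Oxidised sulfur needs a larger basis than def2-SVP. This step's electronic barrier is better taken from ωB97M-V/def2-TZVP, which on the same geometries gives 27.7 kcal/mol.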